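How high is the barrier when an amide turns about its axis? The drawings of this case are `c1(-c2cnc3n(c(=O)n([CH2:1][C:2](=[O:5])[N:3]4[CH2:6]C[CH2:4]4)c3c2)C)sc(C(F)F)cc1`, compound P, and `c1cc(cc(c1)C(F)(F)F)N1C[CH2:7][N:10]([C:13]([c:12]2[o:9]c3c(c2C)c(cc(O)c3C(N)=O)OC)=[O:11])[CH2:8]C1`, compound Q. In each the step is a rotation about the bond from carbon to nitrogen in a tertiary amide. At the moving part they share a carbonyl carbon bonded to a ring nitrogen, and that nitrogen carries two ring methylene groups, C4 and C6 in compound P, C7 and C8 in compound Q. The source of the energies and geometries is a neural network potential, OrbMol v2. The two part company at the ring and at the other neighbour of the carbonyl carbon. In compound P, N3 sits in an azetidine ring and C2 bears the methylene C1, which leads to a cyclic urea fused to a pyridine ring, and that pyridine carries a thiophene with a difluoromethyl group. In compound Q, N10 sits in a piperazine ring whose far nitrogen holds a phenyl ring with a trifluoromethyl group, and C13 is bonded to C12, a furan carbon next to O9, in a benzofuran that also bears methoxy, hydroxy, methyl and primary carboxamide groups. Gas-phase electronic energy is meant, counted from the first minimum. The computation yields a 15.6 kcal/mol barrier for compound P and a 10.1 kcal/mol barrier for compound Q. One starting conformer of each molecule was followed.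

Compound P comes first, followed along its path. C6 and C4 of compound P trade places: C6 is on the side of O5 at the start, C4 at the end. The drawing makes C6 and C4 of compound P equivalent: the two ends differ only in how the rest is folded. The end of compound P lies at 0.0 kcal/mol against the start, which counts as level. The torsion angle O5-C2-N3-C4 of compound P is about 160° at the start, 51° at the transition state and about 15° at the end. The torsion angle O5-C2-N3-C6 of compound P goes from about 15° at the start to -51° at the saddle and to about 160° at the end. At the transition state both groups on N3 of compound P lean toward O5, one on each face of the carbonyl plane. C2-N3 of compound P goes from 1.35 Å at the start to 1.43 Å at the saddle and to 1.35 Å at the end. At the start the total of the bond angles around N3 of compound P is 354°, at the transition state about 320°, at the end 354°. C2-O5 of compound P goes from 1.22 Å at the start to 1.20 Å at the saddle point and to 1.22 Å at the end. C2-C1 of compound P is 1.53 Å at the start, 1.52 Å at the saddle point and 1.53 Å at the end. OrbMol v2 approximates ωB97M-V with def2-TZVPD.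

Compound Q takes its turn in the same order. At the start C8 of compound Q stands on the side of O11, and at the end C7 does. C8 and C7 of compound Q are alike in the drawing, so any gap between the ends comes from the shape of the rest. End minus start of compound Q is 0.1 kcal/mol, too little to call one the lower. At the start the dihedral angle O11-C13-N10-C8 of compound Q is about 0°, at the transition state 61°, at the end about 145°. The dihedral angle O11-C13-N10-C7 of compound Q moves from about -145° through -61° in the transition state to about 0°. At the saddle point both groups on N10 of compound Q lean toward O11, one on each face of the carbonyl plane. C13-N10 of compound Q goes from 1.37 Å at the start to 1.44 Å at the saddle and to 1.37 Å at the end. At the saddle point the total of the bond angles around N10 of compound Q comes to about 330°; it is 352° at the start and 352° at the end. C13-O11 of compound Q reads 1.21 Å at the saddle, against 1.22 Å at the start and 1.22 Å at the end. C13-C12 of compound Q goes from 1.48 Å at the start to 1.46 Å at the transition state and to 1.48 Å at the end. Each molecule has one located saddle point here, and others may exist. A turn about C12-C13 of compound Q comes with the motion: the departure from flat about C12-C13 of compound Q is about 35° at the start, about 0° at the saddle and about 35° at the end.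

The comparison rests on the two barriers alone. Compound P has the higher barrier, 5.5 kcal/mol above that of compound Q. The carbonyl carbon has a methylene neighbour in one drawing and a furan carbon in the other, and the nitrogen sits in a different ring. These are different molecules, so a gap in barrier need not come from the axis alone.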